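`CC(=O)[C:9]#[N+:4][O-:7].C[C:5]#[C:3]c1ccco1`

C9-C3 and O7-C5 are the two bonds to look for in `CC(=O)[C:9]#[N+:4][O-:7].C[C:5]#[C:3]c1ccco1>>CC(=O)[c:9]1[n:4][o:7][c:5](C)[c:3]1-c1ccco1`. As drawn, from left to right, this step is a 1,3-dipolar cycloaddition of a nitrile oxide to an alkyne. The left-hand partner is an acetyl nitrile oxide: C9 carries the acetyl group and is triple-bonded to N4, which bears the formal plus charge, and O7 on N4 bears the formal minus charge. The right-hand partner is an alkyne with different ends: C5 carries a methyl group, and C3 carries a furan ring, joined through the ring carbon next to the furan oxygen. C9-C3 forms between the carbon of the nitrile oxide and the furan end of the alkyne, and O7-C5 forms between the oxygen and the methyl end. The drawing marks no bond as broken. C3-C5 and C9-N4, each a triple bond in its reactant, are both ring bonds in the product. New in the product is a five-membered isoxazole ring, with the acetyl group on C9, the furan ring on C3 and the methyl group on C5. Barriers from the separated molecules, in electronic energy, in the gas phase, on geometries optimised at B3LYP-D3(BJ)/def2-SVP. The barrier of this step: 17.4 kcal/mol at M06-2X/def2-TZVP; 14.3 kcal/mol at ωB97M-V/def2-TZVP; the move, -3.1 kcal/mol. In its class, 138 steps computed alike, the same change comes to -3.0 kcal/mol in the median and to between -3.8 kcal/mol and -1.6 kcal/mol in eight of ten: this step lies inside that span. The barrier at ωB97M-V/def2-TZVP of a next step computed alike is estimated by its barrier at M06-2X/def2-TZVP with the class's median added, give or take 1.4 kcal/mol: eight of ten or more of the counted steps lay inside. Left as it stands, this step's 17.4 kcal/mol at M06-2X/def2-TZVP lies 3.1 kcal/mol from its barrier at ωB97M-V/def2-TZVP; the class's median added gives a sum of 14.4 kcal/mol, 0.1 kcal/mol away: within the allowance. None of the 138 steps counted is this step.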